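`O=[C:2]=[CH:7]Cl.CC(C)[CH:8]=[C:5]=O`

Chlorine and one hydrogen sit on C7, and an isopropyl group and one hydrogen sit on C8, in the reaction `O=[C:2]=[CH:7]Cl.CC(C)[CH:8]=[C:5]=O>>CC(C)[C@H:8]1[C:2](=O)[C@H:7](Cl)[C:5]1=O`. The step drawn here, read from left to right, is a [2+2] cycloaddition of two ketenes to a cyclobutane-1,3-dione.

Which atoms of each molecule take part? In the chlorine-bearing ketene the chain runs from the oxygen through C2 to C7. C2 carries a double bond to that oxygen and a double bond to C7, and it bears no hydrogen and no chlorine. In the isopropyl-bearing ketene the chain runs from the oxygen through C5 to C8. C5 is built in the same way as C2, with a double bond to its oxygen and a double bond to C8. The isopropyl group is joined to C8 through its central carbon, which bears two methyl groups.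

Which bonds join the two molecules? C7-C5 forms, and this new bond links the chlorine-bearing carbon of one ketene to the carbonyl carbon of the other. C2-C8 forms, and this new bond links the carbonyl carbon of the first ketene to the isopropyl-bearing carbon of the second.

What becomes of the double bonds between carbons? C7-C2 drops to a single bond. C8-C5 drops to a single bond. Both carbon-oxygen double bonds stay as drawn, and no bond is drawn as breaking.

What is new in the product? A ring of four carbons now stands, with ketone carbons C2 and C5 opposite each other. C7 and C8 are drawn as stereocentres.

Barriers from the separated molecules, in electronic energy, in the gas phase, on geometries optimised at B3LYP-D3(BJ)/def2-SVP. From M06-2X/def2-TZVP to ωB97M-V/def2-TZVP this step's barrier goes from 22.9 kcal/mol to 22.0 kcal/mol: by -0.9 kcal/mol. Over 99 steps of the class, computed alike, that change has a median of -0.4 kcal/mol; its middle eight tenths run from -1.3 kcal/mol to +0.2 kcal/mol: this step lies inside that span. Between M06-2X/def2-TZVP and ωB97M-V/def2-TZVP the class's median move is small, -0.4 kcal/mol: on a next step of this class computed alike it is the allowance that counts: 0.9 kcal/mol around the barrier at M06-2X/def2-TZVP with the median added, as in eight of ten or more of these steps. For this step the sum is 22.5 kcal/mol and the barrier at ωB97M-V/def2-TZVP 22.0 kcal/mol: 0.5 kcal/mol apart, within the allowance; with nothing added the two barriers lie 0.9 kcal/mol apart; this step is one of the 99 steps counted.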